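`FC(F)[C:5]1=[CH:6][C:9](=[O:7])[C:8](=[O:1])[O:3]1>>FC(F)[C:5]([CH:6]=[C:9]=[O:7])=[O:3].[C-:8]#[O+:1]`

`c1ccc([C:5]2=[CH:6][C:9](=[O:7])[C:8](=[O:1])[O:3]2)cc1>>c1ccc([C:5]([CH:6]=[C:9]=[O:7])=[O:3])cc1.[C-:8]#[O+:1]`

The pair shown is made of two reactions of a single class: from left to right as drawn, a loss of carbon monoxide from a furan-2,3-dione to an alpha-oxoketene each time.

In the difluoromethyl member and the phenyl member alike, a five-membered ring with two adjacent carbonyl groups stands on the left-hand side, and an open-chain alpha-oxoketene stands on the right-hand side beside carbon monoxide. Two bonds are gone on the right-hand side: O3-C8 and C8-C9, the two that hold C8 in the ring. The ring is open there, with C8 and O1 making up the carbon monoxide and a chain running from C5 through C6 to C9. The right-hand side has no bond between atoms that are unbonded on the left-hand side. O3-C5 rises to a double bond, which gives the ketone at C5. C9-C6 rises to a double bond, which gives the ketene. C8-O1 rises to a triple bond, and C6-C5 drops to a single bond. The one group that is changed is the substituent on C5: difluoromethyl in the difluoromethyl member, phenyl in the phenyl member. On the left-hand side it sits on a ring carbon, on the right-hand side on the ketone carbon. Either way it stands on C5, an atom whose bonds change, next to O3 and C6, with C8 and C9 further off.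

Lower means more negative or less positive, and a lower member is named only where the two differ by more than 1.0 kcal/mol; a reaction energy is, for both members, the difference between the separate, relaxed molecules of the two sides, left-hand side subtracted from right-hand side; the same structures, those optimised in the gas phase, are used in both media; only the medium changes; the reaction energies stay electronic and at B3LYP-D3(BJ)/def2-SVP.

For the reaction energy in the gas phase the calculation returns 16.5 kcal/mol for the difluoromethyl member and 22.5 kcal/mol for the phenyl member; the difluoromethyl member's reaction energy is the lower of the two, by 6.0 kcal/mol.

In a conductor-like polarizable continuum model of toluene, 17.3 kcal/mol is computed as the reaction energy of the difluoromethyl member, 23.4 kcal/mol as that of the phenyl member; the difluoromethyl member's reaction energy is the lower of the two, by 6.1 kcal/mol.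

The difference, the phenyl member's reaction energy less the difluoromethyl member's, is itself a reaction energy: that of a formal exchange, the phenyl member's reaction run forwards and the difluoromethyl member's run backwards.

From the gas phase to the conductor-like model of toluene, +0.8 kcal/mol is the shift of the difluoromethyl member's reaction energy and +0.9 kcal/mol that of the phenyl member's; with its sign, the difference is +6.0 kcal/mol before and +6.1 kcal/mol after the change, 0.1 kcal/mol apart.

Within the class (341 counted pairs from 235 reactions), 0.2 kcal/mol is the median size of a difference's change, 0.9 kcal/mol that of a reaction energy's shift; in eight pairs out of ten the change is 0.5 kcal/mol or less; 196 pairs can be ranked in the gas phase, and in the conductor-like model of toluene the ranking is unchanged in 190, reversed in none and lost, as too close, in 6; this pair was itself counted.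

If the pair is a new one of this class, take the difference in the conductor-like model of toluene to be its value in the gas phase: within 0.5 kcal/mol of that value eight times out of ten; the ranking is kept in 190 of 196 ranked pairs; single reaction energies are shifted at least twice as much, 0.9 kcal/mol against 0.2 kcal/mol in the median; the 0.5 kcal/mol reflects how the differences scatter, not how accurate the continuum model is.

This pair's own difference changes by 0.1 kcal/mol between the two settings, within the rule's 0.5 kcal/mol; and the difluoromethyl member keeps the lower reaction energy from the gas phase to the conductor-like model of toluene.

How often such an estimate holds was counted on some computed cases of the class; for further cases it may hold less often.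

The gas-phase reaction energies are better taken from ωB97M-V/def2-TZVP, which on the same geometries gives +9.9 kcal/mol for the difluoromethyl member and +14.5 kcal/mol for the phenyl member.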